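`C=C[C:5]#[N+:9][O-:2].COC[C:6]#[N:1]>>C=C[c:5]1[n:9][o:2][c:6](COC)[n:1]1`

`Cl[C:5]#[N+:9][O-:2].COC[C:6]#[N:1]>>COC[c:6]1[o:2][n:9][c:5](Cl)[n:1]1`

Taken from left to right as drawn, the one reaction is a 1,3-dipolar cycloaddition of a nitrile oxide to a cyano group and so is the other.

One change separates the two: the vinyl member has a vinyl group on C5 of the nitrile oxide, and the chloro member has a chlorine atom on that same carbon. Left-hand side, both members: two separate molecules. One is that nitrile oxide, with the chain C5, N9, O2, a formal plus charge on N9 and a formal minus charge on O2. The other is methoxyacetonitrile, where C6 is triple-bonded to N1 and carries the methoxymethyl group. Right-hand side, both members: one molecule, a five-membered ring running C5, N9, O2, C6, N1 and back to C5, with no formal charges. New on the right: C5-N1 and O2-C6, two bonds the left-hand side lacks. No pair of bonded atoms comes apart. What is gone is the two triple bonds: C5-N9 and N1-C6 are triple on the left and ring bonds on the right. The changed group stands directly on C5 on both sides, so it is on an atom whose bonds change. On the left, its neighbour on C5 is N9; on the right, C5 lies between N9 and N1, and the group is attached to the ring there.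

Right-hand side less left-hand side, taken between the separate, relaxed molecules of the two sides: that is either member's reaction energy; two reaction energies within 1.0 kcal/mol of each other are too close to call; otherwise the more negative one is named as the lower; structures are not part of the comparison: reactants and products are the gas-phase ones in both media; only the medium changes; the reaction energies stay electronic and at B3LYP-D3(BJ)/def2-SVP.

The vinyl member has a reaction energy of -55.6 kcal/mol in the gas phase, the chloro member one of -63.7 kcal/mol; the two differ by 8.1 kcal/mol, with the chloro member the lower.

Taken in a conductor-like polarizable continuum model of toluene, the reaction energy is -53.4 kcal/mol in the vinyl member's case and -61.7 kcal/mol in the chloro member's; the difference comes to 8.3 kcal/mol, and the lower value belongs to the chloro member.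

On paper, the chloro member's reaction forwards and the vinyl member's backwards add up to an exchange, whose energy is the chloro member's reaction energy less the vinyl member's.

Putting the conductor-like model of toluene in place of the gas phase shifts the vinyl member's reaction energy by +2.2 kcal/mol and the chloro member's by +2.0 kcal/mol: the difference goes from -8.1 kcal/mol to -8.3 kcal/mol, a change of 0.2 kcal/mol.

From 45 reactions of this class 60 pairs were formed and counted: a pair's difference changes by a median of 0.4 kcal/mol, against 1.9 kcal/mol for a reaction energy alone, both as sizes; in eight pairs out of ten the change is 0.6 kcal/mol or less; for the 39 pairs that can be ranked in the gas phase, the ranking in the conductor-like model of toluene is the same in 37, reversed in none and too close to call in 2; this pair is part of that count.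

For one more pair from the class, carry the difference in the gas phase over unchanged; eight times out of ten the difference in the conductor-like model of toluene lies within 0.6 kcal/mol of that; of the 39 ranked pairs the ranking survives in 37; the 0.4 kcal/mol of a difference compares with 1.9 kcal/mol for a reaction energy on its own: at least double; whether the continuum model is right in itself, these counts do not say.

This pair's own difference changes by 0.2 kcal/mol between the two settings, within the rule's 0.6 kcal/mol; and the chloro member keeps the lower reaction energy from the gas phase to the conductor-like model of toluene.

How often such an estimate holds was counted on some computed cases of the class; for further cases it may hold less often.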